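Start with what sits on the reacting atoms. In `CC(=O)[N-:4][N+:7](C)=[CH2:6]` the nitrogen N4 carries a formal negative charge and an acetyl group, the neighbouring N7 carries a formal positive charge and a methyl group, and C6 is an unsubstituted methylene end, double-bonded to N7. The partner `COC[C:3]#[CH:2]` is a terminal alkyne: C2 bears only hydrogen, while C3 bears a methoxymethyl group.

The product `COC[C:3]1=[CH:2][N:4](C(C)=O)[N:7](C)[CH2:6]1` tells which ends meet. C6-C3 forms, joining the methylene carbon to the substituted alkyne carbon. N4-C2 forms, joining the acylated nitrogen to the unsubstituted alkyne carbon. C6-N7 drops to a single bond. The triple bond between C3 and C2 is drawn as a double bond in the product. The ring of the product, as drawn, has five members: two nitrogens and three carbons. The formal charges on the two nitrogens are gone in it.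

How high is the climb to the saddle point of this step, and how does the figure depend on the level at which the energy is evaluated? A word on conventions comes before any energy: what follows is electronic energy at B3LYP-D3(BJ)/def2-SVP in the gas phase wherever nothing else is named, with each barrier counted from the separated molecules. At the level of the geometries themselves, the calculation finds a barrier in electronic energy above the separated molecules at B3LYP-D3(BJ)/def2-SVP in the gas phase that comes to 5.5 kcal/mol. The ring closure comes with a reaction energy of -67.3 kcal/mol in electronic energy between the separate, relaxed molecules of the two sides at B3LYP-D3(BJ)/def2-SVP in the gas phase.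

Now the other levels, each as a single point on the same set of optimised structures. The first of them returns a barrier in electronic energy above the separated molecules at PBE0-D3(BJ)/def2-TZVP//B3LYP-D3(BJ)/def2-SVP in the gas phase that comes to 6.8 kcal/mol, alongside a reaction energy of -69.4 kcal/mol in electronic energy between the separate, relaxed molecules of the two sides at PBE0-D3(BJ)/def2-TZVP//B3LYP-D3(BJ)/def2-SVP in the gas phase. Set against the starting value, in electronic energy in the gas phase, the change from B3LYP-D3(BJ)/def2-SVP to PBE0-D3(BJ)/def2-TZVP//B3LYP-D3(BJ)/def2-SVP raises the barrier, counted from the separated molecules, by 1.3 kcal/mol.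

Next come two levels that share a name and differ in basis set. With the first basis set the computed result is a barrier in electronic energy above the separated molecules at ωB97X-D/6-311+G(d,p)//B3LYP-D3(BJ)/def2-SVP in the gas phase that comes to 9.9 kcal/mol, and in electronic energy in the gas phase, the change from B3LYP-D3(BJ)/def2-SVP to ωB97X-D/6-311+G(d,p)//B3LYP-D3(BJ)/def2-SVP raises the barrier, counted from the separated molecules, by 4.4 kcal/mol. The accompanying figure for the whole step is a reaction energy of -66.8 kcal/mol in electronic energy between the separate, relaxed molecules of the two sides at ωB97X-D/6-311+G(d,p)//B3LYP-D3(BJ)/def2-SVP in the gas phase.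

With the second basis set one obtains a barrier in electronic energy above the separated molecules at ωB97X-D/def2-TZVP//B3LYP-D3(BJ)/def2-SVP in the gas phase that comes to 11.1 kcal/mol, together with a reaction energy of -65.9 kcal/mol in electronic energy between the separate, relaxed molecules of the two sides at ωB97X-D/def2-TZVP//B3LYP-D3(BJ)/def2-SVP in the gas phase. For this last level, in electronic energy in the gas phase, the change from B3LYP-D3(BJ)/def2-SVP to ωB97X-D/def2-TZVP//B3LYP-D3(BJ)/def2-SVP raises the barrier, counted from the separated molecules, by 5.5 kcal/mol.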